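In the reaction as drawn, `CC(=O)N(C)[CH2:3][C:8](=O)[N:1]=[N+:2]=[N-:4]>>CC(=O)N(C)[CH2:3][N:1]=[C:8]=O.[N:2]#[N:4]`, the methylene carbon C3 stands between an amide nitrogen and the carbonyl carbon C8. That nitrogen also bears a methyl group and an acetyl group, and C3 bears two hydrogens. C8 carries the carbonyl oxygen and the azide nitrogen N1. The step drawn here, read from left to right, is a Curtius rearrangement.

The reactant, `CC(=O)N(C)[CH2:3][C:8](=O)[N:1]=[N+:2]=[N-:4]`, is an acyl azide with a chain of three nitrogens attached to C8. N1 is joined to C8 by a single bond and to N2 by a double bond. N2 carries the formal positive charge, N4 at the end of the chain carries the formal negative charge, and N2-N4 is drawn as a double bond. None of the drawn species contains a ring. The acetyl group, the methyl group, the amide nitrogen and the carbonyl oxygen have no bond on the list of changes.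

Two bonds break, C3-C8 and N1-N2. The chain of nitrogens is cut at N1-N2, and N2 and N4 leave as dinitrogen, `[N:2]#[N:4]`, in which N2-N4 is drawn as a triple bond. The other product is the isocyanate `CC(=O)N(C)[CH2:3][N:1]=[C:8]=O`. New in it are C3-N1, the one bond that forms, and C8-N1, which rises to a double bond. N1 now bears C3 and C8, and C8 now has two double bonds, one to N1 and one to oxygen.

Electronic energies in the gas phase, barriers from the reactant at its lowest located minimum; both levels on geometries from B3LYP-D3(BJ)/def2-SVP. Between B3LYP-D3(BJ)/def2-SVP and B3LYP-D3(BJ)/def2-TZVP this step's barrier moves by -4.7 kcal/mol: from 34.6 kcal/mol to 29.9 kcal/mol. In its class, 211 steps computed alike, the same change comes to -5.7 kcal/mol in the median and to between -6.8 kcal/mol and -5.2 kcal/mol in eight of ten: this step lies over the upper end of that span. A next step of this class computed alike: its barrier at B3LYP-D3(BJ)/def2-SVP plus the class's median, give or take 1.1 kcal/mol, is what to expect at B3LYP-D3(BJ)/def2-TZVP: it held in eight of ten or more of these steps. On this step itself 34.6 kcal/mol with the median added gives 28.9 kcal/mol, 1.0 kcal/mol from the 29.9 kcal/mol at B3LYP-D3(BJ)/def2-TZVP: within that allowance; that allowance is the span's longer side: a step can lie beyond the nearer end of the span and within the allowance; with nothing added the two barriers lie 4.7 kcal/mol apart; this step is itself among the 211 steps counted.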